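We begin where the forecaster began: it could see the two structures, the bonds that change, the level and the medium, and it could see no number of the calculation. On the board we write the step as drawn: `C[Si](C)(C)Oc1cccc[c:6]1[N+:9]#[C-:8]>>C[Si](C)(C)Oc1cccc[c:6]1[C:8]#[N:9]`. On the left we have a benzene ring with two neighbouring substituents: a trimethylsilyl group held through oxygen, and on C6 an isocyano group, bonded through N9 with C8 at its far end. On the right the oxygen substituent stands as it did, and C6 carries C8, with N9 at the far end. Two bonds change: C6-N9 breaks and C6-C8 forms, and N9 and C8 stay joined to each other.

As drawn, from left to right, this step is a rearrangement of an isocyanide to a nitrile.

What can we reason from that drawing alone? The forecaster pictured C6 bonded to N9 and C8 at once, in a bridged arrangement with the carbon-nitrogen triple bond kept throughout. It reasoned that the cost would lie in breaking a strong carbon-nitrogen bond while the new carbon-carbon bond would be only partly formed. The forecaster thought the aryl group should migrate more easily than an alkyl group, because its pi system could interact with the bridging C8. It also expected the siloxy group next to C6 to donate into the ring and assist the bonding of C6 to C8. It concluded that the barrier should lie below that of a simple aryl or alkyl isocyanide. For the lengths one would expect C6-N9 to be stretched considerably and C6-C8 to be still long, with the forming bond the longer of the two. The forecaster pictured a roughly symmetric bridge, and it concluded that the transition state would be central.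

Now we turn to the calculation, and the energies come up on the board. What follows is electronic energy at ωB97M-V/def2-TZVP on geometries from B3LYP-D3(BJ)/def2-SVP in the gas phase wherever nothing else is named, with each barrier counted from the reactant at its lowest located minimum. In the corner of the board goes the energy of the whole step, a reaction energy of -20.7 kcal/mol in electronic energy between the separate, relaxed molecules of the two sides at ωB97M-V/def2-TZVP//B3LYP-D3(BJ)/def2-SVP in the gas phase. For the climb itself the calculation gives a barrier in electronic energy above the reactant at its lowest located minimum at ωB97M-V/def2-TZVP//B3LYP-D3(BJ)/def2-SVP in the gas phase that comes to 36.5 kcal/mol. The blind forecast of 36.0 kcal/mol for the barrier in electronic energy above the reactant at its lowest located minimum at ωB97M-V/def2-TZVP//B3LYP-D3(BJ)/def2-SVP in the gas phase was 0.5 kcal/mol too low, which counts as a hit.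

Now the geometry, one bond at a time. For the bond that breaks we mark C6-N9 measuring 1.38 Å at the reactant end of the path and C6-N9 measuring 1.81 Å at the transition state. The forecast of 1.85 Å for C6-N9 was 0.04 Å too long, which counts as a hit. For the new bond we mark C6-C8 measuring 1.43 Å at the product end of the path and C6-C8 measuring 1.61 Å at the transition state. The forecast of 1.95 Å for C6-C8 was 0.34 Å too long.

Before we go on, one convention goes on the board: charges are IAO charges and bond orders are Wiberg bond orders in the IAO basis, at B3LYP-D3(BJ)/def2-SVP. We note -0.09 e on N9 at the reactant end of the path beside -0.18 e on N9 at the transition state. Next to them go -0.09 e on C8 at the reactant end of the path and -0.05 e on C8 at the transition state. The third atom of the trio has 0.04 e on C6 at the reactant end of the path and 0.04 e on C6 at the transition state.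

How far have the two bonds come? The bond orders on the board are a bond order of 0.72 for C6-C8 and a bond order of 0.43 for C6-N9. C6-C8 stands at 65% of its change in bond order, and C6-N9 stands at 61% of its change in bond order. On average the two forming and breaking bonds stand at 63% of their change in bond order. The blind forecast that the transition state would be central does not hold: this is a late transition state.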